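`O=[S:1]1(=O)[CH2:4][C:9](c2ccccn2)=[C:2](C(F)(F)F)[CH2:7]1>>O=[S:1]=O.FC(F)(F)[C:2]([C:9](c1ccccn1)=[CH2:4])=[CH2:7]`

`O=[S:1]1(=O)[CH2:4][C:9](c2cccc(Cl)c2)=[C:2](C(F)(F)F)[CH2:7]1>>O=[S:1]=O.FC(F)(F)[C:2]([C:9](c1cccc(Cl)c1)=[CH2:4])=[CH2:7]`

As drawn, from left to right, either reaction is a cheletropic loss of sulfur dioxide from a 3-sulfolene to a diene.

The two structures differ at a single place, the group on C9: the 2-pyridyl member carries a pyridine ring there, bound through the carbon next to its nitrogen, and the 3-chlorophenyl member carries a benzene ring with chlorine on the carbon two bonds from the point of attachment. All else in the drawings is common to both. Each reactant contains a five-membered ring of one sulfur and four carbons. Two oxygens are doubly bonded to the sulfur. The ring runs from S1 through C4, C9, C2 and C7 back to S1, with the methylene carbons C4 and C7 on either side of the sulfur and a double bond between C9 and C2. C2 bears a trifluoromethyl group. In both reactions two bonds break, C4-S1 and C7-S1, and S1 departs with its two oxygens. As drawn, C4-C9 rises to a double bond, C2-C7 rises to a double bond, and C9-C2 drops to a single bond. C9, which carries the varied group, has no bond to S1; it is bonded to C4, an end of a breaking bond, and both of its ring bonds change order in the drawing. The products are sulfur dioxide and an open-chain diene with methylene ends at C4 and C7, the trifluoromethyl group on C2 and the varied group on C9.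

Either member's barrier starts from the reactant at its lowest located minimum; a gap is called only where it is larger than 1.0 kcal/mol; all barriers here are electronic energies in the gas phase; one set of geometries, from B3LYP-D3(BJ)/def2-SVP, serves both levels.

The 2-pyridyl member's barrier stands at 22.5 kcal/mol and the 3-chlorophenyl member's at 20.0 kcal/mol at B3LYP-D3(BJ)/def2-SVP, a gap of 2.5 kcal/mol with the 3-chlorophenyl member as the lower.

The barriers at ωB97M-V/def2-TZVP are 36.1 kcal/mol for the 2-pyridyl member and 34.2 kcal/mol for the 3-chlorophenyl member: the 3-chlorophenyl member has the lower barrier, by 1.9 kcal/mol.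

With the change of level the 2-pyridyl member's barrier moves by +13.6 kcal/mol and the 3-chlorophenyl member's by +14.2 kcal/mol: the gap (the 3-chlorophenyl member's barrier less the 2-pyridyl member's) goes from -2.5 kcal/mol to -1.9 kcal/mol and so moves by 0.6 kcal/mol.

Among 397 counted pairs that 293 reactions of the class form, a gap moves by 0.6 kcal/mol in the median where a barrier moves by 13.9 kcal/mol (sizes alone), and by 1.1 kcal/mol or less in eight pairs of ten; among the 225 pairs with a called gap at B3LYP-D3(BJ)/def2-SVP the order is the same at ωB97M-V/def2-TZVP for 188, the other way round for none and too close to call for 37; the count takes in this pair too.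

Should a further pair of this class come up, the gap at ωB97M-V/def2-TZVP is usually found within 1.1 kcal/mol of the gap at B3LYP-D3(BJ)/def2-SVP; the barriers themselves move at least twice as far: 13.9 kcal/mol in the median against 0.6 kcal/mol; these numbers are on the change of level alone, not on how true either level is.

With 0.6 kcal/mol, the move of this pair's gap lies within the allowance of 1.1 kcal/mol; the order of the two holds, with the 3-chlorophenyl member the lower at B3LYP-D3(BJ)/def2-SVP as at ωB97M-V/def2-TZVP.

How often such an estimate holds was counted on some computed cases of the class; for further cases it may hold less often.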